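Exam question: what barrier does the step below have, and how long are its changing bonds at the transition state?

As drawn, the reaction is `[C@@]12(CCC3(C[C@@]1([OH:6])CC[C@@H]2/C=C/C(=O)OC)SCCCS3)C.CC([C:5]([n+:3]1ccc(cc1)N1CCCC1)=O)C.O=C([O-:7])C(C)C>>O=C(/C=C/[C@H]1CC[C@@]2(CC3(SCCCS3)CC[C@@]21C)[O:6][C:5](=O)C(C)C)OC.CC(C)C([OH:7])=O.c1(cc[n:3]cc1)N1CCCC1`. The substrate holds O6-H6 on a ring carbon that bears no hydrogen. The isobutyryl pyrrolidinopyridinium has its positive charge on N3, which is bonded to the carbonyl carbon C5, and the isobutyrate has its negative charge on O7. On the product side, O6 is bonded to C5 in an ester, the former H6 sits on O7 in the acid, and N3 belongs to a neutral pyridine ring. So O6-C5 forms and H6-O7 forms, while C5-N3 breaks and O6-H6 breaks.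

The drawing shows an acyl transfer from an acyl pyridinium ion to an alcohol, with a carboxylate taking the proton.

The forecaster was shown the structures, the changing bonds, the method and what was asked, but no number. In the gas phase the forecaster pictured the reactants as a tight ion pair, and it expected some of that Coulomb attraction to be given up in the step. The forecaster expected a real barrier all the same. The forecaster reasoned that the quaternary ring-fusion carbon bearing O6 and the branched isobutyryl group would make the approach to a tetrahedral centre hard. It also reasoned that the electron-donating pyrrolidine ring would stabilise the acyl pyridinium and lower its electrophilicity. The forecaster expected C5-N3 to be stretched at the transition state and not yet broken, because the pyridine should be an excellent leaving group. O6-C5 should stay longer than a normal single bond, and the forecaster thought the surroundings of O6 and C5 would keep it from shortening further.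

Both geometries and energies were obtained with OrbMol v2, a neural network potential. The potential approximates ωB97M-V with def2-TZVPD. A small network taught on similar steps at the potential's target DFT level corrected each electronic energy. Gas-phase electronic energy is meant, measured from the minimum at the start of the path; in that minimum the molecules form one complex.

For the step as a whole the computation returns a -9.4 kcal/mol reaction energy between the two end minima, with the products still together as one complex. This step has a 26.5 kcal/mol barrier, and the blind guess of 13.0 kcal/mol for the barrier lies 13.5 kcal/mol under the calculated value. The start is one located arrangement of the partners, in one conformer, which need not be the lowest.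

Next comes the proton. The bond to the alcohol oxygen shows an O6-H6 separation of 0.99 Å at the path's reactant end and O6-H6 at 1.45 Å in the transition state. The bond to the carboxylate oxygen shows H6-O7 of length 0.98 Å at the product end of the path and H6-O7 at 1.07 Å in the transition state. GFN2-xTB provided the Wiberg bond orders. The proton's two bonds come with O6-H6 with a bond order of 0.21 at the saddle and H6-O7 with a bond order of 0.62.

The two bonds at the carbonyl carbon remain. Their bond orders are given by C5-N3 with a bond order of 0.76 and O6-C5 with a bond order of 0.42. The carbon-nitrogen bond shows C5-N3 of length 1.44 Å in the path's first minimum and C5-N3 at 1.57 Å at the saddle point. The forecast of 1.72 Å for C5-N3 is 0.15 Å longer than the calculated value. The ester bond shows O6-C5 measuring 1.34 Å at the product end of the path and O6-C5 at 1.91 Å at the saddle. The forecast of 1.78 Å for O6-C5 is 0.13 Å shorter than the calculated value. Electronic energies hold no zero-point energy, while a hydrogen moves in this step. At the end of this path the pyridine has left the carbon; a shallow tetrahedral adduct on the way is not ruled out at the reference level.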